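What barrier, what lengths of the forming bonds and what kind of transition state belong to the step `COc1cccc(/[CH:2]=[N+:3](/C)[O-:7])c1.C[C:5]#[C:6]Br>>COc1cccc([C@@H:2]2[N:3](C)[O:7][C:6](Br)=[C:5]2C)c1`?

The forecaster saw the structures, the bonds that change, the level of theory and the medium, and it saw no number of the calculation. The step drawn here, read from left to right, is a 1,3-dipolar cycloaddition of a nitrone to an alkyne. Partner A is `COc1cccc(/[CH:2]=[N+:3](/C)[O-:7])c1`, which bears C2, N3 and O7, and partner B is `C[C:5]#[C:6]Br`, which bears C5 and C6. On partner A, C2 carries an aryl ring with a methoxy group in the meta position, N3 carries a methyl group and a formal positive charge, and O7 carries a formal negative charge. On partner B, C5 carries a methyl group and C6 carries bromine. Two bonds form, C2-C5 and O7-C6, and a five-membered ring closes through C2, N3, O7, C6 and C5. In the drawn product C2-N3 drops to a single bond, and C5-C6 goes from the triple bond of partner B to the ring double bond.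

From these structures the forecaster judged the alkyne to be only weakly activated and the nitrone to be not especially electron-poor. It reasoned that the orbital match would be moderate. Bending the linear alkyne toward the ring shape should cost some distortion, and that cost should add to the barrier. The forecaster reasoned that the step would be strongly exothermic. The transition state should therefore sit early and should resemble the separated reactants. Both forming bonds should still be long there, well above their final lengths.

The first question is the height of the barrier. Unless something else is named, barriers are counted from the separated molecules and given in electronic energy, in the gas phase, at ωB97M-V/def2-TZVP//B3LYP-D3(BJ)/def2-SVP. Keeping the structures of the saddle point and of the minima on both sides as B3LYP-D3(BJ)/def2-SVP gave them, the barrier in electronic energy above the separated molecules in the gas phase is 11.5 kcal/mol at B3LYP-D3(BJ)/def2-SVP, 15.9 kcal/mol at B3LYP-D3(BJ)/def2-TZVP, 18.3 kcal/mol at M06-2X/def2-TZVP, 18.9 kcal/mol at ωB97X-D/def2-TZVP and 15.7 kcal/mol at ωB97M-V/def2-TZVP. The blind forecast of 17.0 kcal/mol for the barrier in electronic energy above the separated molecules at ωB97M-V/def2-TZVP//B3LYP-D3(BJ)/def2-SVP in the gas phase came out 1.3 kcal/mol too high, which counts as a hit. For the step as a whole the calculation has a reaction energy of -49.8 kcal/mol between the separate, relaxed molecules of the two sides, in electronic energy at ωB97M-V/def2-TZVP//B3LYP-D3(BJ)/def2-SVP in the gas phase.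

The second question is the geometry of the saddle point, which has a single imaginary frequency of 398i cm-1. The path has a single stage. For the carbon-carbon bond, the product ring has C2-C5 at 1.52 Å at the product end of the path, and the saddle point has C2-C5 at 2.28 Å at the transition state. The forecast of 2.25 Å for C2-C5 came out 0.03 Å too short, which counts as a hit. The carbon-oxygen bond closes in the same step: the product ring has O7-C6 at 1.36 Å at the product end of the path, and the saddle point has O7-C6 at 2.04 Å at the transition state. The forecast of 2.35 Å for O7-C6 came out 0.31 Å too long.

The third question is how far the bonds have come. By bond order is meant the Wiberg bond order in the IAO basis, by charge the IAO charge, at B3LYP-D3(BJ)/def2-SVP. The forming bonds stand at the saddle point with C2-C5 with a bond order of 0.29 at the transition state and O7-C6 with a bond order of 0.34. C2-C5 has covered 30% of the way to its product bond order, and O7-C6 has covered 32% of the way to its product bond order. On average the two forming bonds stand at 31% of their change in bond order, and the calculation reports a synchronicity of 0.97 at the transition state. At the transition state, O7-C6 and C2-C5 are about equally far along. Among the bonds already present, the saddle point has C2-N3 with a bond order of 1.34 at the transition state, C5-C6 with a bond order of 2.40 and N3-O7 with a bond order of 1.21. On the frontier orbitals of the two partners, the gap from the HOMO of partner B to the LUMO of partner A at B3LYP-D3(BJ)/def2-SVP, 5.4 eV, is smaller than the gap from the HOMO of partner A to the LUMO of partner B at B3LYP-D3(BJ)/def2-SVP, 5.9 eV. Charge has moved between the partners as well: partner A has given up 0.07 e of charge at the transition state, and partner B has taken up 0.07 e of charge at the transition state. As to where the saddle point lies along the path, the blind forecast that the transition state would be early holds: the saddle point is early.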